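`Cl[C:3]#[N+:1][O-:2].C[C@H](Br)[CH:7]=[O:5]`

The bonds change in a ring of five atoms, C3, N1, O2, C7 and O5, in the reaction `Cl[C:3]#[N+:1][O-:2].C[C@H](Br)[CH:7]=[O:5]>>C[C@H](Br)[C@@H:7]1[O:2][N:1]=[C:3](Cl)[O:5]1`. As drawn, from left to right, this step is a 1,3-dipolar cycloaddition of a nitrile oxide to a carbonyl group.

What can the drawing settle by itself? In `[O-:2][N+:1]#[C:3]Cl`, C3 carries the chlorine and is triply bonded to N1, and N1 carries O2, with a positive formal charge on N1 and a negative one on O2. In `C[C@H](Br)[CH:7]=[O:5]`, C7 is doubly bonded to O5 and joined to the carbon that bears the bromine and the methyl group. Two bonds form: C3-O5 and O2-C7. O5-C7 drops to a single bond. C3-N1 is a triple bond on the left of the arrow and a double bond on the right. The product `C[C@H](Br)[C@@H:7]1[O:2][N:1]=[C:3](Cl)[O:5]1` holds a ring of five atoms as drawn, and the carbon with the bromine stands outside that ring, attached to C7.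

The drawing leaves three questions open. How high is the saddle point? Does that height stay put when the method behind the energy changes? Where does the step end?

A height means nothing until its terms are fixed, and here energies are given in electronic energy at ωB97M-V/def2-TZVP//B3LYP-D3(BJ)/def2-SVP in the gas phase, unless something else is named, and a barrier is counted from the separated molecules. On those terms the calculation arrives at an 8.8 kcal/mol barrier in electronic energy above the separated molecules at ωB97M-V/def2-TZVP//B3LYP-D3(BJ)/def2-SVP in the gas phase.

Is that figure the barrier, or one barrier among several? The test is to hold the structures still and change only the method of the energy: the barrier in electronic energy above the separated molecules in the gas phase, always with the saddle point and the minima on both sides as optimised at B3LYP-D3(BJ)/def2-SVP, comes to 6.8 kcal/mol at B3LYP-D3(BJ)/def2-SVP, 4.2 kcal/mol at B3LYP-D3(BJ)/6-31G(d), 7.5 kcal/mol at PBE0-D3(BJ)/def2-SVP, 8.6 kcal/mol at PBE0-D3(BJ)/def2-TZVP and 8.8 kcal/mol at ωB97M-V/def2-TZVP.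

Each of these figures can then be held against the level that produced the geometries. The opening comparison runs like this: set against B3LYP-D3(BJ)/def2-SVP, B3LYP-D3(BJ)/6-31G(d)//B3LYP-D3(BJ)/def2-SVP lowers the barrier, counted from the separated molecules, by 2.6 kcal/mol, both in electronic energy in the gas phase. The next one concerns another functional: set against B3LYP-D3(BJ)/def2-SVP, PBE0-D3(BJ)/def2-SVP//B3LYP-D3(BJ)/def2-SVP moves the barrier, counted from the separated molecules, by 0.7 kcal/mol, which counts as about the same, both in electronic energy in the gas phase. A third comparison remains, and in it set against B3LYP-D3(BJ)/def2-SVP, PBE0-D3(BJ)/def2-TZVP//B3LYP-D3(BJ)/def2-SVP raises the barrier, counted from the separated molecules, by 1.8 kcal/mol, both in electronic energy in the gas phase.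

That leaves the end of the path. The step shows a reaction energy of -43.9 kcal/mol in electronic energy between the minima at the two ends of the path at ωB97M-V/def2-TZVP//B3LYP-D3(BJ)/def2-SVP in the gas phase. It also shows a reaction energy of -33.9 kcal/mol in electronic energy between the minima at the two ends of the path at B3LYP-D3(BJ)/def2-SVP in the gas phase.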